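`COC(OC)[N+:2]([B-:1](F)(F)[CH2:3][CH:5]=[CH2:8])=[CH2:4]>>COC(OC)[N:2]([B:1](F)F)[CH2:4][CH2:8][CH:5]=[CH2:3]`

`COC(=O)C[N+:2]([B-:1](F)(F)[CH2:3][CH:5]=[CH2:8])=[CH2:4]>>COC(=O)C[N:2]([B:1](F)F)[CH2:4][CH2:8][CH:5]=[CH2:3]`

The pair shown is made of two reactions of a single class: each time, from left to right as drawn, a transfer of the allyl group from boron to the imine carbon within the adduct of an allylborane with an imine, over a ring of six, giving an aminoborane.

The dimethoxymethyl member and the (methoxycarbonyl)methyl member share one reacting core. On the left-hand side of each stands an adduct in which N2 carries a formal positive charge and a double bond to the methylene carbon C4. N2 is also bonded to B1, which carries a formal negative charge, two fluorine atoms and an allyl chain made up of C3, C5 and C8, with C3 on boron and a double bond between C5 and C8. On the right-hand side of each stands a neutral aminoborane, in which N2 bears B1 and a four-carbon chain with the sequence C4, C8, C5, C3. The right-hand side has the new bond C8-C4, and C3-B1 is lost. C5-C3 rises to a double bond, C8-C5 drops to a single bond, and N2-C4 drops to a single bond. The one group that is changed stands on N2 on both sides. In the dimethoxymethyl member it is a carbon bearing two methoxy groups and one hydrogen; in the (methoxycarbonyl)methyl member it is a methylene carbon bearing a methyl ester group. Its point of attachment, N2, is itself an atom whose bonds change.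

Which member has the lower, that is the more negative, reaction energy is said only for differences above 1.0 kcal/mol; neither kind of energy has structures of its own: structures and harmonic frequencies are those of B3LYP-D3(BJ)/def2-SVP; both reaction energies are defined alike: the difference between the reactant and the product, each at its lowest located minimum, with the left-hand side subtracted; the level B3LYP-D3(BJ)/def2-SVP and the gas phase are common to the four reaction energies; the conditions behind a free energy are an ideal gas at 1 atm for each molecule, and 298.15 K.

For the reaction energy in electronic energy the calculation returns -27.0 kcal/mol for the dimethoxymethyl member and -26.1 kcal/mol for the (methoxycarbonyl)methyl member: a difference of 0.9 kcal/mol, too close to call.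

In free energy, -25.8 kcal/mol is computed as the reaction energy of the dimethoxymethyl member, -24.7 kcal/mol as that of the (methoxycarbonyl)methyl member: the dimethoxymethyl member is lower in reaction energy by 1.1 kcal/mol.

The difference, the (methoxycarbonyl)methyl member's reaction energy less the dimethoxymethyl member's, is itself a reaction energy: that of a formal exchange, the (methoxycarbonyl)methyl member's reaction run forwards and the dimethoxymethyl member's run backwards.

The dimethoxymethyl member's reaction energy shifts by +1.2 kcal/mol between electronic energy and free energy; the (methoxycarbonyl)methyl member's shifts by +1.4 kcal/mol: the difference goes from +0.9 kcal/mol to +1.1 kcal/mol, a change of 0.2 kcal/mol.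

For this class the count runs over 182 pairs, which draw on 134 reactions: the median sizes are 1.7 kcal/mol for the shift of a reaction energy and 0.5 kcal/mol for the change of a difference; in eight pairs out of ten the change stays at 0.9 kcal/mol or less; for the 102 pairs that can be ranked in electronic energy, the ranking in free energy is the same in 87, reversed in none and too close to call in 15; the pairs counted for the class include this pair.

For a pair of the class that was not counted, carry the difference in electronic energy over unchanged; eight times out of ten the difference in free energy lies within 0.9 kcal/mol of that; the lower member stays the lower in 87 of 102 pairs that can be ranked; single reaction energies are shifted at least twice as much, 1.7 kcal/mol against 0.5 kcal/mol in the median; the counts compare one setting with the other and give no verdict on the harmonic treatment.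

The rule, applied to this pair, misses by 0.2 kcal/mol, within the 0.9 kcal/mol allowed; and a ranking is possible in free energy (the dimethoxymethyl member lower) but not in electronic energy.

How often such an estimate holds was counted on some computed cases of the class; for further cases it may hold less often.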